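Look at what sits on the reacting atoms in `CC(=O)c1ccc([C:4]#[N+:3][N-:7][C:8](C)=[O:2])cc1>>CC(=O)c1ccc(-[c:4]2[o:2][c:8](C)[n:7][n:3]2)cc1`. C4 carries a benzene ring, and that ring has an acetyl group para to C4. C8 is the carbonyl carbon of a second acetyl group, the one on N7, with a methyl group on C8 and O2 as its oxygen. As drawn, from left to right, this step is a ring closure of an N-acyl nitrile imine to a 1,3,4-oxadiazole.

What is the molecule on the left? It holds an open chain of five atoms, running from C4 through N3 and N7 to C8 and ending at O2. N3 bears a formal plus charge and N7 a formal minus charge. And the molecule on the right? It is a neutral molecule with a five-membered ring of two carbons, two nitrogens and one oxygen. All five atoms of the chain stand in that ring.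

Which bond is new? It is C4-O2, a single bond that joins the two ends of the chain. C4 has two bonded neighbours on the left and three on the right, and O2 has one on the left and two on the right. Which bonds are gone? As drawn, none breaks. Write the ring with alternating single and double bonds, and you can read off the orders. C8-O2 is double on the left and drops to a single bond. N7-C8 is single on the left and rises to a double bond. C4-N3 is triple on the left and double on the right. The formal charges on N3 and N7 are gone on the right.

Throughout this class one molecule becomes another; a single level serves throughout, B3LYP-D3(BJ)/def2-SVP in the gas phase, for geometries and harmonic frequencies too; for both reaction energies the reactant side's energy is taken off the product side's: a difference between the reactant and the product, each at its lowest located minimum. In electronic energy the reaction energy is -33.2 kcal/mol, with zero-point energy -31.3 kcal/mol: this step's correction comes to +1.9 kcal/mol. With the count of molecules unchanged no vibration is won from free motion or lost to it; each vibration holds zero-point energy even at absolute zero, and the correction comes from how stiff the vibrations are on either side. Taking every class together, over 14,077 computed steps in which one molecule becomes another, none larger than 26 non-hydrogen atoms, the corrections centre on a median of 0.0 kcal/mol, with four in five between -0.9 kcal/mol and +1.8 kcal/mol; for any such step of a class not counted here the electronic reaction energy stands as the estimate; margin 1.8 kcal/mol. In this class by itself 134 steps are counted: a median correction of +1.6 kcal/mol, with four in five from +1.5 kcal/mol to +1.9 kcal/mol; the step told here stands at the upper end of that range. The finer rule puts the reaction energy with zero-point energy of a further step of the class at its electronic reaction energy plus 1.6 kcal/mol, margin 0.3 kcal/mol, that range's farthest reach from its median; it is the correction's spread that the margin measures: how accurate the reaction energy is at this level is another matter. Worked on this step, the rule by the count of molecules keeps -33.2 kcal/mol; computed: -31.3 kcal/mol; 1.9 kcal/mol apart, outside the count's margin of 1.8 kcal/mol. The class's rule on this step: -33.2 kcal/mol plus 1.6 kcal/mol gives -31.6 kcal/mol, 0.3 kcal/mol from the computed -31.3 kcal/mol, inside the class's margin of 0.3 kcal/mol; of the two the class's rule lands nearer. This step's electronic reaction energy is better taken from ωB97M-V/def2-TZVP, which on the same geometries gives -42.4 kcal/mol.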